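Notes on the pyrone step, for later me. In `O=c1o[cH:7][cH:8][cH:3][cH:9]1`, C7 is bonded to the ring oxygen and C9 to the lactone carbonyl carbon, with C8 and C3 between them. In `C/[CH:1]=[CH:2]/[N+](=O)[O-]`, C1 carries the methyl group and C2 carries the nitro group. The whole step as drawn: `O=c1o[cH:7][cH:8][cH:3][cH:9]1.C/[CH:1]=[CH:2]/[N+](=O)[O-]>>C[C@H:1]1[C@H:7]2OC(=O)[C@H:9]([CH:3]=[CH:8]2)[C@@H:2]1[N+](=O)[O-]`

The step drawn here, read from left to right, is a Diels-Alder reaction of a 2-pyrone with an alkene.

Reading the bonds off the drawing: C9-C2 forms and C7-C1 forms, so the nitro-bearing carbon ends up on the carbon beside the carbonyl, and the methyl-bearing carbon on the carbon beside the ring oxygen. C3-C8 rises to a double bond, while C9-C3, C8-C7 and C1-C2 each drop to a single bond. The ring oxygen and the carbonyl carbon remain as a lactone bridge between C7 and C9.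

The saddle point and the minima on both sides were optimised at B3LYP-D3(BJ)/def2-SVP. The other two levels, B3LYP-D3(BJ)/6-31G(d) and M06-2X/6-31G(d), are single points on those geometries. So, what open questions do I have? How far does the barrier shift when only the basis set is swapped? How far does it shift at the level with the other functional? How high is the barrier at each level, and what happens to the reaction energy?

The level here is B3LYP-D3(BJ)/def2-SVP in the gas phase and the kind of energy electronic energy, save where another is named; a barrier is measured from the separated molecules.

For the basis-set swap, from B3LYP-D3(BJ)/def2-SVP to B3LYP-D3(BJ)/6-31G(d)//B3LYP-D3(BJ)/def2-SVP the barrier, counted from the separated molecules, moves by 0.0 kcal/mol, which counts as about the same; both barriers are in electronic energy in the gas phase. Taking the third level, with its other functional, from B3LYP-D3(BJ)/def2-SVP to M06-2X/6-31G(d)//B3LYP-D3(BJ)/def2-SVP the barrier, counted from the separated molecules, moves by 0.1 kcal/mol, which counts as about the same; both barriers are in electronic energy in the gas phase.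

Now the heights themselves, in the same order of levels. With the saddle point and the minima on both sides kept as optimised at B3LYP-D3(BJ)/def2-SVP, the barrier in electronic energy above the separated molecules in the gas phase comes to 14.2 kcal/mol at B3LYP-D3(BJ)/def2-SVP, 14.2 kcal/mol at B3LYP-D3(BJ)/6-31G(d) and 14.3 kcal/mol at M06-2X/6-31G(d).

The last question concerns the far end of the path, the bridged product `C[C@@H]1[C@@H]([N+](=O)[O-])[C@H]2C=C[C@@H]1OC2=O`. From the two reactants to this product, the calculation gives a reaction energy of -24.5 kcal/mol at B3LYP-D3(BJ)/def2-SVP in the gas phase, in electronic energy, between the separate, relaxed molecules of the two sides. The single point with the other basis set has a reaction energy of -24.0 kcal/mol at B3LYP-D3(BJ)/6-31G(d)//B3LYP-D3(BJ)/def2-SVP in the gas phase, in electronic energy, between the separate, relaxed molecules of the two sides. The single point with the other functional has a reaction energy of -31.3 kcal/mol at M06-2X/6-31G(d)//B3LYP-D3(BJ)/def2-SVP in the gas phase, in electronic energy, between the separate, relaxed molecules of the two sides.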